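`C[S@@:1](=[O:7])[CH:5]1CCC(C(F)(F)F)(C(F)(F)F)C[CH2:3]1`

What stands on the reacting atoms? S1 carries a methyl group and the oxygen O7, and it is bonded to C5, a carbon of a six-membered ring. C3, a ring neighbour of C5, bears the hydrogen H3. Across the ring from C5, one ring carbon holds two trifluoromethyl groups, and a single methylene group separates this carbon from C3.

What becomes of these atoms? The reaction as drawn is `C[S@@:1](=[O:7])[CH:5]1CCC(C(F)(F)F)(C(F)(F)F)C[CH2:3]1>>C[S:1][OH:7].FC(F)(F)C1(C(F)(F)F)CC[CH:5]=[CH:3]C1`.

The step drawn here, read from left to right, is a sulfoxide syn elimination.

Which bonds change? H3-O7 forms, H3-C3 breaks and C5-S1 breaks, while C3-C5 rises to a double bond and S1-O7 drops to a single bond. The sulfur leaves the ring with its methyl group and O7, and O7 now carries the former H3. The ring stays six-membered and keeps both trifluoromethyl groups.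

How high is the barrier to this step? The saddle point and the minima on both sides were optimised at B3LYP-D3(BJ)/def2-SVP. The level is B3LYP-D3(BJ)/def2-SVP in the gas phase, the energies are given in electronic energy and a barrier is counted from the reactant at its lowest located minimum, unless something else is named. Here the step has a barrier that comes to 24.7 kcal/mol in electronic energy above the reactant at its lowest located minimum at B3LYP-D3(BJ)/def2-SVP in the gas phase.

What do the other levels give for these structures? Each of them is a single point on the optimised saddle point and minima. The first single point gives the step a barrier that comes to 28.4 kcal/mol in electronic energy above the reactant at its lowest located minimum at B3LYP-D3(BJ)/6-31G(d)//B3LYP-D3(BJ)/def2-SVP in the gas phase. The second assigns it a barrier that comes to 32.3 kcal/mol in electronic energy above the reactant at its lowest located minimum at PBE0-D3(BJ)/def2-TZVP//B3LYP-D3(BJ)/def2-SVP in the gas phase.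

And what separates the two sides of the reaction? The step as a whole carries a reaction energy of 11.8 kcal/mol in electronic energy between the separate, relaxed molecules of the two sides at B3LYP-D3(BJ)/def2-SVP in the gas phase. The first single point returns a reaction energy of 15.5 kcal/mol in electronic energy between the separate, relaxed molecules of the two sides at B3LYP-D3(BJ)/6-31G(d)//B3LYP-D3(BJ)/def2-SVP in the gas phase. The second has a reaction energy of 20.8 kcal/mol in electronic energy between the separate, relaxed molecules of the two sides at PBE0-D3(BJ)/def2-TZVP//B3LYP-D3(BJ)/def2-SVP in the gas phase.

How far does each single-point barrier stand from the barrier at the level of the geometry? The levels come in the same order as before.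

With B3LYP-D3(BJ)/def2-SVP as the reference, B3LYP-D3(BJ)/6-31G(d)//B3LYP-D3(BJ)/def2-SVP gives a barrier, counted from the reactant at its lowest located minimum, that is 3.7 kcal/mol higher, in electronic energy in the gas phase.

With B3LYP-D3(BJ)/def2-SVP as the reference, PBE0-D3(BJ)/def2-TZVP//B3LYP-D3(BJ)/def2-SVP gives a barrier, counted from the reactant at its lowest located minimum, that is 7.6 kcal/mol higher, in electronic energy in the gas phase.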